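`CC(=O)N(C)[CH2:3][CH2:6][S@:1](C)=[O:4]`

The nitrogen of an amide sits on C3 and the sulfur of a sulfoxide sits on C6, and these two carbons are joined in a chain: `CC(=O)N(C)[CH2:3][CH2:6][S@:1](C)=[O:4]>>CC(=O)N(C)[CH:3]=[CH2:6].C[S:1][OH:4]`. The step drawn here, read from left to right, is a sulfoxide syn elimination. In the reactant `CC(=O)N(C)[CH2:3][CH2:6][S@:1](C)=[O:4]`, the amide nitrogen also bears a methyl group and an acetyl group. C3 is a methylene carbon, and H3 is one of its two hydrogens. C6 is a second methylene carbon, bonded to S1. S1 is a stereocentre as drawn and carries C6, a methyl group and O4. Along the bonds, H3, C3, C6, S1 and O4 make up an open chain with H3 at one end and O4 at the other. The bond H3-C3 breaks, H3 passes to O4, and H3-O4 forms. C6-S1 breaks as well, S1-O4 drops to a single bond, and C3-C6 rises to a double bond. One molecule gives two products. In `[CH2:6]=[CH:3]N(C)C(C)=O`, the amide nitrogen bears a vinyl group made up of C3 and C6. In `C[S:1][OH:4]`, methanesulfenic acid, S1 bears the methyl group and O4, and O4 bears the former H3. The geometries are those optimised in the gas phase, and a solvent model enters by single-point energies on them; the level is B3LYP-D3(BJ)/def2-SVP throughout, and the kind of energy is electronic; each barrier stands above the reactant at its lowest located minimum. From a conductor-like polarizable continuum model of acetonitrile to the SMD (solvation model based on density) continuum model of acetonitrile this step's barrier goes from 30.1 kcal/mol to 29.5 kcal/mol, a shift of -0.6 kcal/mol with the change of model. Across the 96 steps counted in this class, eight of ten shifts lie from -1.0 kcal/mol to -0.4 kcal/mol, around a median of -0.8 kcal/mol; this step, itself counted, lies within that span. Should a further step of the class come up, take 0.8 kcal/mol off the value in the conductor-like model of acetonitrile, and the result estimates that step's barrier in the SMD model of acetonitrile, in most cases within 0.4 kcal/mol, the farthest that the span runs from its median; such a margin leaves each model's own error aside. This step's barrier by the rule is 30.1 kcal/mol less 0.8 kcal/mol, which is 29.3 kcal/mol; the barrier computed in the SMD model of acetonitrile is 29.5 kcal/mol; the gap, 0.2 kcal/mol, lies inside the margin; had nothing been taken off, 0.6 kcal/mol would lie between the two.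

How often such an estimate holds was counted on some computed cases of the class; for further cases it may hold less often.

On the same geometries the more reliable ωB97M-V/def2-TZVP puts this step's gas-phase barrier 13.1 kcal/mol higher than B3LYP-D3(BJ)/def2-SVP does.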